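Student: How high is the barrier for the step I was given, and what does its transition state look like?

Tutor: Let us begin with what the forecaster could see, and what it could not. The forecaster saw the drawn structures and the bonds that change. It saw no number of the calculation. Here is the step, with its labels: `C[Si](C)(C)Cc1cnc[c:6]([N:7]=[N+:1]=[N-:9])[n:8]1>>C[Si](C)(C)Cc1cnc[c:6]2[n:7][n:1][n:9][n:8]12`. The step drawn here, read from left to right, is an azide-tetrazole ring closure.

Read the left side with me. The chain N7, N1, N9 hangs on C6, with a formal plus charge on N1 and a formal minus charge on N9. N8 is a ring nitrogen that sits between C6 and the ring carbon bearing the trimethylsilylmethyl group. The ring holds a second nitrogen, which carries no label. On the right side, N8-N9 forms, and no bond is drawn as broken. The product carries a five-membered ring fused to the six-membered ring, and its drawing has no formal charges.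

The forecaster pictured N8 using its lone pair to attack N9. It reasoned that turning N9 toward N8 would cost little. It reasoned that the electron-poor ring would make N8 a weaker nucleophile and the barrier somewhat higher. It mistakenly judged the silylmethyl group remote from the reacting atoms, though the group sits on a ring carbon bonded to N8, and expected it to nudge the barrier down only slightly. The forecaster reasoned that the forming N8-N9 distance at the transition state should lie between the nonbonded contact in the reactant and the ring bond in the product. It argued that the electronic reorganization should be gradual and the product roughly thermoneutral, so the transition state should sit near the middle.

Now to the calculation. What follows is free energy (low modes after Grimme, 1 M) at ωB97M-V/def2-TZVP on geometries from B3LYP-D3(BJ)/def2-SVP in the gas phase, with each barrier counted from the reactant at its lowest located minimum, wherever nothing else is named. The closure has a barrier that comes to 20.3 kcal/mol in free energy (low modes after Grimme, 1 M) above the reactant at its lowest located minimum at ωB97M-V/def2-TZVP//B3LYP-D3(BJ)/def2-SVP in the gas phase. The blind forecast of 22.0 kcal/mol for the barrier in free energy (low modes after Grimme, 1 M) above the reactant at its lowest located minimum at ωB97M-V/def2-TZVP//B3LYP-D3(BJ)/def2-SVP in the gas phase turned out 1.7 kcal/mol too high, which counts as a hit. The step as a whole comes with a -2.7 kcal/mol reaction energy in free energy (low modes after Grimme, 1 M) between the reactant and the product, each at its lowest located minimum at ωB97M-V/def2-TZVP//B3LYP-D3(BJ)/def2-SVP in the gas phase.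

Next we look inside the saddle point. Charges are IAO charges and bond orders are Wiberg bond orders in the IAO basis, at B3LYP-D3(BJ)/def2-SVP. For the new bond, the optimised structure has N8-N9 measuring 1.98 Å at the transition state. The forecast of 1.98 Å for N8-N9 turned out exactly right, which counts as a hit. The finished ring has N8-N9 measuring 1.35 Å at the product end of the path.

What about the two atoms that meet? The ring nitrogen shows N8 with a charge of -0.32 e at the reactant end of the path and N8 with a charge of -0.18 e at the transition state. Its partner in the new bond shows N9 with a charge of -0.13 e at the reactant end of the path and N9 with a charge of -0.08 e at the transition state.

How far has each bond come? The saddle point has N8-N9 with a bond order of 0.46, beside C6-N7 with a bond order of 1.19 and N1-N9 with a bond order of 2.08. N8-N9 has made 37% of its change in bond order. Along the path the bonds change in one stage. The blind forecast that the transition state would be central does not hold: the transition state is early.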